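Which groups sit on or next to the reacting atoms of `C[C:9]#[N+:8][C-:4](c1ccc(Cl)cc1)[CH:10]=[C:7](C)[CH3:6]>>C/[CH:9]=[N:8]/[C:4](c1ccc(Cl)cc1)=[CH:10]\[C:7](C)=[CH2:6]`?

As drawn, from left to right, this step is a [1,6] shift of hydrogen from a methyl group, cis to the dipole on the far carbon of the vinyl group, to the nitrile carbon of a C-vinyl nitrile ylide, giving a 2-azatriene.

In the reactant `C[C:9]#[N+:8][C-:4]([CH:10]=[C:7](C)[CH3:6])c1ccc(Cl)cc1`, C9 carries a methyl group and a triple bond to N8. N8 bears the formal positive charge and C4 the formal negative charge. C4 is bonded to N8, to a para-chlorophenyl group and to C10. C10 bears one hydrogen and is doubly bonded to C7. C7 carries two methyl groups, and one of them is C6, whose three hydrogens include H6.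

Which atoms stand at the two ends of the shift? C6 is one end and C9 is the other. Counted along the chain, C6, C7, C10, C4, N8 and C9 make a run of six atoms, with the carbon that gives up H6 at one end and the carbon that takes it at the other.

Which bonds change, and what is new in the product `[CH2:6]=[C:7](C)/[CH:10]=[C:4](\[N:8]=[CH:9]\C)c1ccc(Cl)cc1`? The H6-C6 bond breaks and the H6-C9 bond forms. C9 now bears the former H6 and its methyl group and is doubly bonded to N8. C6 is now a methylene end: C6-C7 rises to a double bond. C7-C10 drops to a single bond, and C10-C4 rises to a double bond. The product carries no formal charge.

In the steps of this class one molecule passes through the saddle point; either barrier is a height above the reactant at its lowest located minimum; energies, harmonic frequencies and geometries are from B3LYP-D3(BJ)/def2-SVP, gas phase.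

No vibration is ever at rest; what all of them keep at absolute zero is the zero-point energy, and its change enters the barrier.

The correction of -2.4 kcal/mol carries this step's electronic barrier, 10.7 kcal/mol, to the barrier with zero-point energy, 8.3 kcal/mol.

-2.2 kcal/mol is the median correction over 166 of the class's steps, and -2.5 kcal/mol to -2.0 kcal/mol holds four in five of them; the step told here lies inside that range.

The class's lesson for a further step: electronic barrier less 2.2 kcal/mol for the barrier with zero-point energy; a margin of 0.3 kcal/mol covered at least four in five counted steps.

Applied here the rule yields 8.5 kcal/mol, the calculation 8.3 kcal/mol; that leaves 0.2 kcal/mol, which is inside the margin.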